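Both reactants, `COC[n:1]1[n:5][n:9][c:4](C(F)(F)F)[n:8]1` and `FC(F)(F)[c:4]1[n:9][n:5][n:1](-c2ccccc2Cl)[n:8]1`, are tetrazoles with a trifluoromethyl group on C4, and they differ in the group on N1: methoxymethyl in one, 2-chlorophenyl in the other. In each, C4-N9 breaks and N1-N5 breaks. N5 and N9 leave as `N#N`, and the open chains `COC[N-:1][N+:8]#[C:4]C(F)(F)F` and `FC(F)(F)[C:4]#[N+:8][N-:1]c1ccccc1Cl` stay behind, with N8 between C4 and N1, a formal positive charge on N8 and a formal negative charge on N1. The group that was changed therefore sits directly on a reacting atom, one that gives up a ring bond.

From these structures the forecaster reasoned that whatever stabilizes the charge developing on N1 should lower the barrier. It reasoned that a 2-chlorophenyl group could pass that charge into its ring by conjugation, and that its chlorine would withdraw electrons as well. It judged that even a twisted aryl group would delocalize charge better than a saturated carbon. The forecaster thought that a methoxymethyl group could offer inductive withdrawal through its oxygen and no pi system to spread the charge over. It assumed that the substituent would matter less in the reactant than at the transition state. The forecaster expected the 2-chlorophenyl member to have the lower barrier, and it expected the ortho twist and the trifluoromethyl group at the far end of the dipole to limit the gap.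

What follows is electronic energy at ωB97M-V/def2-TZVP on geometries from B3LYP-D3(BJ)/def2-SVP in the gas phase wherever nothing else is named, with each barrier counted from the minimum at the reactant end of the path. The blind forecast that the 2-chlorophenyl member would have the lower barrier holds: the barrier in electronic energy above the minimum at the reactant end of the path at ωB97M-V/def2-TZVP//B3LYP-D3(BJ)/def2-SVP in the gas phase for the 2-chlorophenyl member, 46.8 kcal/mol, is lower than that for the methoxymethyl member, 50.9 kcal/mol. In the calculation, the barrier in electronic energy above the minimum at the reactant end of the path at ωB97M-V/def2-TZVP//B3LYP-D3(BJ)/def2-SVP in the gas phase of the 2-chlorophenyl member lies 4.1 kcal/mol below that of the methoxymethyl member. As to the size of that gap, the blind forecast of 3.0 kcal/mol for the gap by which the 2-chlorophenyl member would lie below the other, both barriers taken in electronic energy above the minimum at the reactant end of the path at ωB97M-V/def2-TZVP//B3LYP-D3(BJ)/def2-SVP in the gas phase, came out 1.1 kcal/mol too small, which counts as a hit.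

Now to the transition states themselves. Bond orders are Wiberg bond orders in the IAO basis and charges are IAO charges, at B3LYP-D3(BJ)/def2-SVP. The transition state is late in both members. The atom to look at next is N1, which carries the changed group. The charge on N1 at the transition state of the methoxymethyl member, -0.19 e, is more negative than that at the transition state of the 2-chlorophenyl member, -0.16 e. Across the rest of the reacting centre, the two members are about the same in the mean share of their change in bond order that the two breaking bonds have made, the charge on C4, the charge on N5 and the synchronicity, all at the transition state. For the remaining atom of the departing dinitrogen, the calculation shows N9 with a charge of -0.02 e at the transition state of the methoxymethyl member and N9 with a charge of 0.00 e at the transition state of the 2-chlorophenyl member.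

Turning to where the step ends, the reaction energy in electronic energy between the minima at the two ends of the path at ωB97M-V/def2-TZVP//B3LYP-D3(BJ)/def2-SVP in the gas phase for the 2-chlorophenyl member, 20.5 kcal/mol, is lower than that for the methoxymethyl member, 23.6 kcal/mol.

One further pair of barriers remains. The methoxymethyl member has a barrier of 43.3 kcal/mol in electronic energy above the minimum at the reactant end of the path at B3LYP-D3(BJ)/def2-SVP in the gas phase for the methoxymethyl member. The 2-chlorophenyl member has a barrier of 36.8 kcal/mol in electronic energy above the minimum at the reactant end of the path at B3LYP-D3(BJ)/def2-SVP in the gas phase for the 2-chlorophenyl member.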